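Start with what is drawn. In `CCC[NH2:1]` the nitrogen N1 sits at the end of a straight propyl chain and carries two hydrogens, one of them H1. The partner `[O:9]=[NH:8]` is as small as it gets: N8 is doubly bonded to O9 and bears a single hydrogen, nothing else. The product `CCC[NH:1][NH:8][OH:9]` has N1 joined to N8, and the former H1 now sits on O9.

Reading the change off the two sides, N8-N1 forms, O9-H1 forms, N1-H1 breaks, and N8-O9 drops to a single bond. The whole step is `CCC[NH2:1].[O:9]=[NH:8]>>CCC[NH:1][NH:8][OH:9]`. At the saddle point the reacting atoms N1, N8, O9 and H1 form a ring of four atoms, and the hydrogen is handed across that ring.

The geometries of the saddle point and of the minima on both sides were optimised at B3LYP-D3(BJ)/def2-SVP; the other levels are single points on those geometries. How high is the climb? How much does the number move when the level is changed while the structures are kept?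

A word on bookkeeping before any energy: barriers are counted from the separated molecules; unless something else is named they are given in electronic energy, in the gas phase, at B3LYP-D3(BJ)/def2-SVP.

For this addition the calculation gives a 27.6 kcal/mol barrier in electronic energy above the separated molecules at B3LYP-D3(BJ)/def2-SVP in the gas phase. Next in line is the same recipe stripped of its correction term, and there the calculation gives a 30.8 kcal/mol barrier in electronic energy above the separated molecules at B3LYP/def2-SVP//B3LYP-D3(BJ)/def2-SVP in the gas phase. The third level returns a 28.2 kcal/mol barrier in electronic energy above the separated molecules at ωB97M-V/def2-TZVP//B3LYP-D3(BJ)/def2-SVP in the gas phase.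

Now the shifts against the geometry's own level, taken in the same order. According to the calculation, going from B3LYP-D3(BJ)/def2-SVP to B3LYP/def2-SVP//B3LYP-D3(BJ)/def2-SVP, in electronic energy in the gas phase, raises the barrier, counted from the separated molecules, by 3.2 kcal/mol. For the third level the calculation finds that going from B3LYP-D3(BJ)/def2-SVP to ωB97M-V/def2-TZVP//B3LYP-D3(BJ)/def2-SVP, in electronic energy in the gas phase, moves the barrier, counted from the separated molecules, by 0.6 kcal/mol, which counts as about the same.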